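`C/[N:6]=[C:5](\c1cccc(C#N)c1)[O:7][C:2](C)=O`

A methyl group sits on N6, a second methyl group sits on C2, and a phenyl ring with a cyano group in the meta position sits on C5, as drawn in `C/[N:6]=[C:5](\c1cccc(C#N)c1)[O:7][C:2](C)=O>>C[N:6]([C:5](c1cccc(C#N)c1)=[O:7])[C:2](C)=O`.

As drawn, from left to right, this step is a Mumm rearrangement.

What is the molecule on the left? It is an acylated imidate. C5 stands in a double bond to N6 and in a single bond to O7. O7 links C5 to C2, the carbonyl carbon of an acetyl group. The atoms N6, C5, O7 and C2 make up an open chain of four atoms, with N6 and C2 at its two ends.

What is the molecule on the right? It is an imide, an isomer of the molecule on the left. N6 is the central atom here, and it carries three carbon partners: its methyl carbon, C5 and C2. Both C5 and C2 are carbonyl carbons, and O7 is the carbonyl oxygen of C5.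

Which bonds are new, and which are gone? The N6-C2 bond is new on the product side. The O7-C2 bond is gone from it. C2 passes from O7 to N6, taking its methyl group and its carbonyl oxygen along.

What becomes of the bonds at C5? C5-O7 rises to a double bond. C5-N6 drops to a single bond. O7 ends with C5 as its one partner, and N6 goes from two partners to three.

Reaction energies are differences between the reactant and the product, each at its lowest located minimum; the geometries come from B3LYP-D3(BJ)/def2-SVP and stay the same at both levels; all energies are electronic energies in the gas phase.

At B3LYP-D3(BJ)/def2-SVP this step's reaction energy is -18.3 kcal/mol; at B3LYP-D3(BJ)/def2-TZVP it is -15.8 kcal/mol: a shift of +2.5 kcal/mol.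

In this class, with 147 steps counted, the shift has a median of +2.1 kcal/mol, eight of ten from +1.2 kcal/mol to +2.8 kcal/mol; this step, one of those counted, lies inside that span.

For a further step of this class, the reaction energy at B3LYP-D3(BJ)/def2-TZVP is estimated as the one at B3LYP-D3(BJ)/def2-SVP plus 2.1 kcal/mol, give or take 0.9 kcal/mol (how far that span reaches from its median); that margin is on the change of level alone.

This step by the rule: -18.3 kcal/mol plus 2.1 kcal/mol comes to -16.2 kcal/mol; the calculation at B3LYP-D3(BJ)/def2-TZVP has -15.8 kcal/mol; the difference, 0.4 kcal/mol, is inside the margin.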